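`O=[N+]([O-])c1cccc([C@H:4]2[CH:2]=[CH:7][CH2:3][S@@:6](=O)[O:8]2)c1>>O=[N+]([O-])c1cccc(/[CH:4]=[CH:2]/[CH:7]=[CH2:3])c1.O=[S:6]=[O:8]` and `C[C@H:4]1[CH:2]=[CH:7][CH2:3][S@@:6](=O)[O:8]1>>C/[CH:4]=[CH:2]/[CH:7]=[CH2:3].O=[S:6]=[O:8]`.

Taken from left to right as drawn, the one reaction is a retro-hetero-Diels-Alder loss of sulfur dioxide from a sultine to a diene and so is the other.

A single group separates the two structures: on C4, the 3-nitrophenyl member carries a 3-nitrophenyl group where the methyl member carries a methyl group. The left-hand side of each reaction holds one molecule, a six-membered ring that runs through C4, C2, C7, C3, S6 and O8 and back to C4, with a further oxygen doubly bonded to S6. The right-hand side holds two molecules: an open chain of four carbons, C4, C2, C7 and C3, and sulfur dioxide, which contains S6, O8 and the further oxygen. The same bonds differ between the two sides in both reactions. C3-S6 and C4-O8 stand on the left-hand side and are gone on the right-hand side. C2-C4 and C3-C7 are single on the left-hand side and double on the right-hand side. O8-S6 is likewise single on the left-hand side and double on the right-hand side. C7-C2 is double on the left-hand side and single on the right-hand side. The changed group sits directly on C4 on both sides, and C4 is an atom whose bonds change. On the left-hand side, C4 is bonded to the group, C2 and O8. On the right-hand side, C4 is a chain end, bonded to the group and C2. In the 3-nitrophenyl member, the nitro group lies further off, at the meta position of the benzene ring joined to C4.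

A difference of 1.0 kcal/mol or less is too close to call; above that, the lower reaction energy is the more negative or less positive one; in the solvent model no structure is relaxed again: reactants and products stand as optimised in the gas phase; right-hand side less left-hand side, taken between the separate, relaxed molecules of the two sides: that is either member's reaction energy; the level B3LYP-D3(BJ)/def2-SVP and electronic energy are common to the four reaction energies.

Taken in the gas phase, the reaction energy is 10.4 kcal/mol in the 3-nitrophenyl member's case and 14.5 kcal/mol in the methyl member's: the 3-nitrophenyl member is lower in reaction energy by 4.1 kcal/mol.

The 3-nitrophenyl member's reaction energy in a conductor-like polarizable continuum model of acetonitrile amounts to 10.3 kcal/mol, the methyl member's to 15.2 kcal/mol, so that the 3-nitrophenyl member lies 4.9 kcal/mol lower.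

Run the methyl member's reaction forwards and the 3-nitrophenyl member's backwards, on paper: the energy of that exchange is the methyl member's reaction energy less the 3-nitrophenyl member's.

As the medium changes, the 3-nitrophenyl member's reaction energy shifts by -0.1 kcal/mol, the methyl member's by +0.7 kcal/mol; with its sign, the difference is +4.1 kcal/mol before and +4.9 kcal/mol after the change, 0.8 kcal/mol apart.

For this class the count runs over 240 pairs, which draw on 221 reactions: 0.3 kcal/mol is the median size of a difference's change, 0.6 kcal/mol that of a reaction energy's shift; in eight pairs out of ten the change is 0.7 kcal/mol or less; ranking is possible in the gas phase for 132 pairs: in the conductor-like model of acetonitrile the ranking comes out the same in 120, opposite in none, too close to call in 12; that count includes this pair.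

On a further pair from this class, take the difference as it stands in the gas phase and use that value in the conductor-like model of acetonitrile: eight pairs out of ten stay within 0.7 kcal/mol; the lower member stays the lower in 120 of 132 pairs that can be ranked; one reaction energy alone shifts by 0.6 kcal/mol in the median, at least double the 0.3 kcal/mol of a difference; what is measured is the change of medium, not the error of the continuum model.

This pair: a change of 0.8 kcal/mol in the difference, outside the 0.7 kcal/mol that covers eight pairs in ten; the 3-nitrophenyl member stays the lower member, in the gas phase and in the conductor-like model of acetonitrile.

How often such an estimate holds was counted on some computed cases of the class; for further cases it may hold less often.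

Oxidised sulfur needs a larger basis than def2-SVP. With the geometries unchanged, a better level, ωB97M-V/def2-TZVP, gives gas-phase reaction energies of +5.5 kcal/mol for the 3-nitrophenyl member and +9.0 kcal/mol for the methyl member.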